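A: We begin at the reactant end of the path, before any bond has started to change. The reaction as drawn is `C[N+:5](=[CH2:3])[C-:7](C(=O)C(F)F)[C:4](C(F)F)=[O:6]>>C[N:5]1[CH2:3][O:6][C:4](C(F)F)=[C:7]1C(=O)C(F)F`. As drawn, from left to right, this step is a ring closure of an acyl azomethine ylide to a 4-oxazoline.

B: Read me the left side, atom by atom.

A: N5 carries the formal positive charge, bears a methyl group and is double-bonded to the methylene carbon C3. C7 carries the formal negative charge. It is bonded to N5, to C4 and to the carbon of a second carbonyl group. C4 bears a difluoromethyl group and is double-bonded to its oxygen O6.

B: Now the right side.

A: The ring in the product as drawn has five atoms. Its members are N5, C3, O6, C4 and C7. C3-O6 forms and closes it.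

B: Give me the other bonds that differ between the two drawings.

A: C7-C4 rises to a double bond. N5-C3 drops to a single bond, and C4-O6 drops to a single bond. Both formal charges are gone on the right side.

B: Name the shape at the transition state.

A: It is s-cis: the non-reacting carbonyl group on C7 has its oxygen on the same side of its bond to C7 as the forming double bond C7-C4.

B: State the convention for the numbers.

A: Barriers are counted from the minimum at the reactant end of the path; unless something else is named they are given in electronic energy, in the gas phase, at B3LYP-D3(BJ)/def2-SVP. The bond orders are of Wiberg's kind, in the IAO basis.

B: Where do C3 and O6 stand near the start of the stretch in which the bonds change?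

A: Take C3-O6 itself: at 1% of the stretch of the path in which the bonds change the electronic energy at B3LYP-D3(BJ)/def2-SVP in the gas phase is 1.3 kcal/mol above the minimum at the reactant end of the path, with C3-O6 at 2.44 Å (bond order 0.14).

B: Say how the path runs from the reactant end onward.

A: The path runs in one stage.

B: Where does the transition state lie?

A: The transition state comes at 53% of the stretch of the path in which the bonds change. Judged by how far the bond changes have come, the transition state is early.

B: How high does it stand?

A: The calculation gives a 3.1 kcal/mol barrier in electronic energy above the minimum at the reactant end of the path at B3LYP-D3(BJ)/def2-SVP in the gas phase. Beside it stands a 2.4 kcal/mol barrier in electronic energy above the minimum at the reactant end of the path at ωB97M-V/def2-TZVP//B3LYP-D3(BJ)/def2-SVP in the gas phase.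

B: Where on the stretch has C3-O6 come midway?

A: C3-O6 is half changed at 64% of the stretch of the path in which the bonds change.

B: And where do C3 and O6 stand at the close of the stretch?

A: Stay with C3-O6: at 98% of the stretch of the path in which the bonds change the electronic energy at B3LYP-D3(BJ)/def2-SVP in the gas phase is 4.1 kcal/mol below the minimum at the reactant end of the path, with C3-O6 at 1.52 Å (bond order 0.83). At 98% of that stretch the path is not yet at its end: the energy there lies 2.0 kcal/mol above the minimum at the product end of the path. For the step, the calculation finds a reaction energy in electronic energy between the minima at the two ends of the path at B3LYP-D3(BJ)/def2-SVP in the gas phase that comes to -6.1 kcal/mol.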